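Take the reaction as drawn, `C[C:4](C)=[C:6]=O.CCC(C)=[C:1]=[O:7]>>CC/C(C)=[C:1]1\[C:4](C)(C)[C:6](=O)[O:7]1`, and start with what sits on the labelled atoms. What does C4 carry? Two methyl groups, along with its double bond to C6. And C6? It is the middle carbon of a ketene, doubly bonded to C4 on one side and to an unlabelled oxygen on the other. The left-hand molecule, `C[C:4](C)=[C:6]=O`, is therefore a ketene with two methyl groups on its end carbon.

Now the right-hand molecule, `CCC(C)=[C:1]=[O:7]`. This is a ketene too. Its middle carbon is C1 and its oxygen is O7. C1 bears no alkyl group of its own. Where are the alkyl groups, then? They sit next door, on the unlabelled end carbon doubly bonded to C1, which holds one ethyl group and one methyl group. The product you are heading for is `CC/C(C)=[C:1]1\[C:4](C)(C)[C:6](=O)[O:7]1`.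

As drawn, from left to right, this step is a [2+2] cycloaddition of two ketenes to a 4-alkylidene beta-lactone (the diketene type).

Let us walk through the changes, bond by bond. Which atoms join? C4-C1 forms, linking the dimethyl end of the left-hand ketene to the middle carbon of the right-hand one. C6-O7 forms as well, linking the middle carbon of the left-hand ketene to the oxygen of the right-hand one. You should count two bonds that form, and as drawn none breaks outright. What happens to the double bonds those atoms started with? C4-C6 drops to a single bond. C1-O7 drops to a single bond.

Now trace the product around its ring: from C1 to C4, from C4 to C6, from C6 to O7, and from O7 back to C1. That is a four-membered ring of three carbons and one oxygen. What hangs on it? C4 keeps both of its methyl groups and now has four carbon neighbours: C1, C6 and the two methyl carbons. C6 keeps its unlabelled oxygen as a carbonyl group, and it is also bonded to the ring oxygen O7. C1 keeps its double bond to the carbon with the ethyl and methyl groups, and that alkylidene carbon stands outside the ring.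

A bond's progress is the share made of its change in Wiberg bond order from end to end of the path; the energies, electronic, in the gas phase, at B3LYP-D3(BJ)/def2-SVP, count from the complex of the two partners.

The barrier comes to 27.1 kcal/mol, the reaction energy to -29.4 kcal/mol.

At the saddle point C4-C1 measures 1.86 Å (bond order 0.52) and C6-O7 measures 2.35 Å (bond order 0.12).

The 251 steps of its class, computed alike, have a median of 33% for how far the two forming bonds have come at the saddle point, and eight of ten lie between 26% and 44%; here it is 33% on the mean: this step lies inside that span.

Up to a reaction energy of -30.8 kcal/mol, their median, these steps make up the more downhill half, with saddle points at a median of 28%; the other half at 39%: in this class the bonds have come less far at the saddle points of the more downhill steps; this step is of the less downhill half.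

Its class beside two others computed alike, in the order of their median reaction energies; each gives that median and the median of how far the bonds have come at the saddle points: 65 steps of the kind a loss of carbon dioxide from a dioxazolone to an isocyanate (the Lossen type): -46.0 kcal/mol, 45%; this step's own class, 251 steps: -30.8 kcal/mol, 33%; 210 steps of the kind a Diels-Alder reaction of an azine with an alkene: -7.0 kcal/mol, 42%.

Over the steps of this step's class the bond in C4-C1's place is the further along at the saddle point in 97 of every 100, the one in C6-O7's place in 0; in 3 the two are level or no call can be made; in this step C4-C1 is the further along. At the more reliable ωB97M-V/def2-TZVP the median reaction energy for the Diels-Alder reaction of an azine with an alkene would be about -13 kcal/mol in place of -7.0 kcal/mol.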